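The bonds to be made and broken are read from the drawing: `c1cc(C2CCCC2)[n:5][c:9]([N:3]=[N+:6]=[N-:1])c1>>c1cc(C2CCCC2)[n:5]2[n:1][n:6][n:3][c:9]2c1`. The step drawn here, read from left to right, is an azide-tetrazole ring closure. One bond is new on the product side, N5-N1, and it joins the ring nitrogen N5 to the terminal azide nitrogen N1. No connection between two atoms of the reactant is gone from the product. The reactant is a pyridine ring with a substituent on each of the two carbons flanking N5: the azide chain on C9 and a cyclopentyl ring on the other carbon. That chain runs N3, N6, N1, with N3 bonded to C9, a formal positive charge on N6 and a formal negative charge on N1. The product is a bicycle drawn with no formal charges. N5, N1, N6, N3 and C9 make up a five-membered ring of four nitrogens and one carbon, fused to the six-membered ring through the bond between N5 and C9. N5 has three ring bonds in the product and stands at the fusion, next to the carbon with the cyclopentyl ring. C9-N3, a single bond in the azide as drawn, gains double-bond character. N6-N1 is a bond of the open chain on the left and a bond of the new ring on the right. By reaction energy is meant the difference between the reactant and the product, each at its lowest located minimum; electronic energies in the gas phase are used throughout; one set of geometries, optimised at B3LYP-D3(BJ)/def2-SVP, serves both levels. This step's reaction energy reads -3.8 kcal/mol at M06-2X/def2-TZVP and -5.7 kcal/mol at ωB97M-V/def2-TZVP: a shift of -1.9 kcal/mol. For this class (401 counted steps), the shift has a median of -2.4 kcal/mol, eight of ten from -2.9 kcal/mol to -2.2 kcal/mol; this step is among those counted and lies over that span. For a further step of this class, take 2.4 kcal/mol off the value at M06-2X/def2-TZVP, and the result estimates that step's reaction energy at ωB97M-V/def2-TZVP, usually to within 0.5 kcal/mol (how far that span reaches from its median); that margin is on the change of level alone. This step by the rule: -3.8 kcal/mol less 2.4 kcal/mol comes to -6.2 kcal/mol; at ωB97M-V/def2-TZVP the calculation gives -5.7 kcal/mol, a gap of 0.5 kcal/mol, inside the margin; a step beyond the span's end nearer the median can still lie inside the margin, which is the span's longer side.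

How often such an estimate holds was counted on some computed cases of the class; for further cases it may hold less often.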